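How far have the two reacting bonds at one methylene carbon changed at the transition state of this step, and how high is its barrier? The step, with labels on the reacting atoms, is `c1c([C:5](=O)[O-:7])ccc(c1)-c1cn(nn1)-c1ccc([N+](=O)[O-])cc1.c1cc([CH2:9][Br:8])ccc1F>>c1(ccc([N+](=O)[O-])cc1)-n1cc(nn1)-c1ccc([C:5]([O:7][CH2:9]c2ccc(cc2)F)=O)cc1.[Br-:8]`. The step is a substitution of halide by a carboxylate.

The labels locate the reacting groups. O7 is an oxygen of a carboxylate group, and the carbon of that group, C5, stands on a benzene ring. This ring is joined to a five-membered triazole ring, and a nitrogen of the triazole carries a second benzene ring with a nitro group. The carboxylate group bears the formal negative charge of the substrate, while the fluorobenzyl bromide is drawn neutral. C9 is the methylene carbon: it bears Br8, two hydrogens and a benzene ring with fluorine in the para position. In the product, O7 is bonded to both C5 and C9 in an ester group, and Br8 stands alone as bromide. The O7-C9 bond forms and the C9-Br8 bond breaks.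

What lengths mark the two sides of the step? The calculation shows C9-Br8 measuring 1.98 Å in the path's first minimum and O7-C9 measuring 1.43 Å at the end of the path. And between them? The saddle point shows 2.07 Å for O7-C9 and 2.46 Å for C9-Br8 at the transition state. How close to a straight line do O7, C9 and Br8 lie there? The optimised structure shows O7-C9-Br8 at 167° at the transition state.

Lengths of two different bonds say little about how far each has changed, and bond orders are the next thing to ask about. Below, GFN2-xTB provided charges and Wiberg bond orders. The two reacting bonds carry an O7-C9 bond order of 0.32 at the saddle point and a C9-Br8 bond order of 0.45. What of the other bond at O7? C5-O7 is drawn as a single bond in the reactant and in the product. For this bond the computation returns a C5-O7 bond order of 1.38 at the transition state.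

Which partner gives electrons? The substrate has given up charge at the saddle point, and the fluorobenzyl bromide has taken up charge at the transition state.

What remains is the height of the step. For the energy, counting starts at the two partners' complex, with gas-phase electronic energy, save where noted. The energies and structures were obtained with OrbMol v2, a neural network potential. The step has a 12.8 kcal/mol barrier. One starting conformer stands behind the barrier. The potential mimics ωB97M-V with def2-TZVPD.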